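`O=[c:7]1[o:4][c:5](-c2ccccn2)[n:8][s:6]1`

The bonds to be made and broken run among C5, O4, C7, S6 and N8 in `O=[c:7]1[o:4][c:5](-c2ccccn2)[n:8][s:6]1>>O=[C:7]=[O:4].c1ccc([C:5]#[N+:8][S-:6])nc1`.

The step drawn here, read from left to right, is a loss of carbon dioxide from a 1,3,4-oxathiazol-2-one to a nitrile sulfide.

What does the reactant contain? It is a ring of five atoms, C7, O4, C5, N8 and S6 in that sequence, closed by the bond from S6 back to C7. C7 lies between O4 and S6 and carries an exocyclic oxygen as a carbonyl group. C5 lies between O4 and N8 and carries a pyridine ring, joined through the ring carbon next to the pyridine nitrogen. S6 and N8 carry nothing beyond their neighbours in the ring.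

Which bonds break? Two do, C5-O4 and S6-C7. These two ring bonds flank C7-O4, and cutting both divides the ring into two fragments: C7 with O4 and the carbonyl oxygen, and C5 with N8 and S6.

Which bonds change their order? C7-O4 rises to a double bond, and C5-N8 rises to a triple bond. No bond forms between atoms that are apart in the reactant, and no bond of the pyridine ring stands among those that change.

What is new in the products? The fragment with C7 leaves as carbon dioxide, `O=[C:7]=[O:4]`, in which C7 bears two doubly bonded oxygens. The other product is `[S-:6][N+:8]#[C:5]c1ccccn1`: C5 bears the pyridine ring and a triple bond to N8, N8 has a formal positive charge, and S6, joined to N8 alone, has a formal negative charge.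

Geometries from B3LYP-D3(BJ)/def2-SVP; on them electronic energies in the gas phase, barriers from the reactant at its lowest located minimum.

From M06-2X/def2-TZVP to ωB97M-V/def2-TZVP this step's barrier goes from 40.8 kcal/mol to 41.8 kcal/mol: by +1.0 kcal/mol.

The 170 steps of its class computed alike show +1.1 kcal/mol in the median for that change, eight of ten between +0.7 kcal/mol and +1.2 kcal/mol: this step lies inside that span.

Add the class's median to a barrier at M06-2X/def2-TZVP: in eight of ten or more of these steps the sum lay within 0.4 kcal/mol of the barrier at ωB97M-V/def2-TZVP; on a next step of the class allow for as much.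

For this step the sum is 41.9 kcal/mol and the barrier at ωB97M-V/def2-TZVP 41.8 kcal/mol: 0.1 kcal/mol apart, within the allowance; without the median added the miss is 1.0 kcal/mol; this step is itself among the 170 steps counted.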